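Both reactions share one six-membered ring and one set of bond changes, written for the formyl member as `O=C[C:2]1=[CH:6][C@H:1](c2ccccc2)[N:3]=[N:8][CH2:9]1>>O=C[C:2](/[CH:6]=[CH:1]/c1ccccc1)=[CH2:9].[N:3]#[N:8]`. Going round the ring, C1 carries the phenyl group, N3 and N8 are joined by a double bond, C9 is a methylene carbon, and C2 is double-bonded to C6, which closes the ring back to C1. In both members C1-N3 breaks and C9-N8 breaks, N3 and N8 leave as dinitrogen, `N#N`, and an open-chain diene remains. In that diene C1-C6 rises to a double bond, C2-C9 rises to a double bond, and C6-C2 drops to a single bond.

What differs is the group on C2: formyl in one reactant, `O=C[C:2]1=[CH:6][C@H:1](c2ccccc2)[N:3]=[N:8][CH2:9]1`, and cyanomethyl in the other, `N#CC[C:2]1=[CH:6][C@@H:1](c2ccccc2)[N:3]=[N:8][CH2:9]1`. In the formyl member the carbonyl carbon is bonded directly to C2; in the cyanomethyl member a methylene carbon stands between C2 and the cyano group. C2 is itself a reacting atom: both of its ring bonds change order. It is bonded to C9 and lies two bonds from C1. How high is the barrier in each member? Does the group on C2 reach the breaking bond at C9, the one at C1, or both? How evenly do the two breaking bonds change, and where does the step end?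

As a convention for what comes, unless something else is named, an energy here is an electronic energy at ωB97M-V/def2-TZVP on geometries from B3LYP-D3(BJ)/def2-SVP in the gas phase, and a barrier is counted from the reactant at its lowest located minimum. In the calculation, going from the cyanomethyl member to the formyl member lowers the barrier in electronic energy above the reactant at its lowest located minimum at ωB97M-V/def2-TZVP//B3LYP-D3(BJ)/def2-SVP in the gas phase by 2.5 kcal/mol, from 10.9 kcal/mol to 8.4 kcal/mol.

The two transition states can now be read bond by bond. The group stands on C2, and C2 is bonded to C9. The bond to ask about next is C9-N8. In the optimised structures, C9-N8 at the transition state of the cyanomethyl member, 1.68 Å, is longer than that bond at the transition state of the formyl member, 1.62 Å. Then comes C1-N3, at the carbon bearing the phenyl group, separated from C2 by C6. Computed for the same two structures, C1-N3 at the transition state of the cyanomethyl member, 1.93 Å, and that bond at the transition state of the formyl member, 1.91 Å, are about the same. Within one structure the two breaking bonds can also be set beside each other: C1-N3 at the transition state of the cyanomethyl member, 1.93 Å, is longer than C9-N8, 1.68 Å, and C9-N8 at the transition state of the formyl member, 1.62 Å, is shorter than C1-N3, 1.91 Å.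

How far have these bonds travelled in bond order? Bond orders are Wiberg bond orders in the IAO basis, at B3LYP-D3(BJ)/def2-SVP. On average the two breaking bonds stand at 34% of their change in bond order at the transition state of the cyanomethyl member, and on average the two breaking bonds stand at 29% of their change in bond order at the transition state of the formyl member. The calculation places both structures on the path: the transition state is early in both members. The evenness of the two changes comes next: the synchronicity at the transition state of the cyanomethyl member, 0.74, is larger than that at the transition state of the formyl member, 0.62. At the end of the step lie the diene and dinitrogen, apart: the reaction energy in electronic energy between the separate, relaxed molecules of the two sides at ωB97M-V/def2-TZVP//B3LYP-D3(BJ)/def2-SVP in the gas phase for the formyl member, -39.1 kcal/mol, is higher than that for the cyanomethyl member, -40.3 kcal/mol.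

Which distance at the transition state goes along with the barrier in this pair?

In this pair the lower barrier in electronic energy above the reactant at its lowest located minimum at ωB97M-V/def2-TZVP//B3LYP-D3(BJ)/def2-SVP in the gas phase goes with the shorter C9-N8 distance at the transition state.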